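Question: for the reaction `C=[C:1]=[CH:6][CH2:9]C.N[C:3]#[CH:5]>>C=[C:1]([C:3](N)=[CH2:5])/[CH:6]=[CH:9]\C`, follow the path from reactants to product and say where the transition state lies, what its barrier is, and how the changing bonds relate to one another.

The reacting atoms form a ring of six: C1, C6, C9, H9, C5 and C3. Going round it, C1 is the central carbon of the allene `C=[C:1]=[CH:6][CH2:9]C`, C6 is the allene carbon next to it, and C9 is the methylene carbon that carries H9 and a methyl group. On the other side is the alkyne `N[C:3]#[CH:5]`, in which C3 bears the amino group and C5 is the terminal carbon. The product is `C=[C:1]([C:3](N)=[CH2:5])/[CH:6]=[CH:9]\C`.

Reading the two sides against each other gives the list of changes. Two bonds form: C3-C1 is the new carbon-carbon bond, and C5-H9 is the new bond to hydrogen. One bond breaks: C9-H9 is lost. Within the ring, C6-C9 rises to a double bond, C1-C6 drops to a single bond, and the triple bond C3-C5 is drawn as a double bond in the product. The hydrogen thus leaves one partner and ends on the other, while the two carbon skeletons are joined.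

Three things are open. Does all of this happen in a single passage, or is there a stop on the way? Where on the path does the transition state come, and how high is it? And how do the transfer of H9 and the closing of the carbon-carbon link compare at the top?

On the course as a whole, the path has a single stage. Two conventions are needed for what comes next: the bond orders are of Wiberg's kind, in the IAO basis and the charges are IAO charges. Further, energies are given in electronic energy at B3LYP-D3(BJ)/def2-SVP in the gas phase, unless something else is named, and a barrier is counted from the complex of the two partners.

Start near the reactant end and look at the gap between the two partners and at the hold that C9 has on its hydrogen: 26% into the stretch of the path in which the bonds change, the electronic energy at B3LYP-D3(BJ)/def2-SVP in the gas phase stands at 27.6 kcal/mol above the complex of the two partners; C5-H9 is 1.71 Å long (bond order 0.14), C3-C1 is 2.36 Å long (0.16), C9-H9 is 1.13 Å long (0.78).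

Next comes the top of the profile. In the calculation, the transition state comes at 39% of the stretch of the path in which the bonds change, and judged by how far the bond changes have come, the transition state is early. The profile along the path has a barrier in electronic energy above the complex of the two partners at B3LYP-D3(BJ)/def2-SVP in the gas phase that comes to 30.7 kcal/mol. A single-point energy on the same geometries gives a barrier in electronic energy above the complex of the two partners at ωB97M-V/def2-TZVP//B3LYP-D3(BJ)/def2-SVP in the gas phase that comes to 37.1 kcal/mol.

Which of the two new bonds has come further at that point? The computed bond orders say that C5-H9 and C3-C1 are about equally far along at the transition state. And the two bonds that share the hydrogen? Here C9-H9 and C5-H9 are about equally far along at the transition state.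

The midpoints of the three changes can be placed on the path as well: C9-H9 is half changed at 44% of the stretch of the path in which the bonds change, C5-H9 is half changed at 45% of that stretch, and C3-C1 is half changed at 50% of that stretch.

What remains is the product end. The things to look at there are the distance from H9 to the carbon it has left, the length of its bond to C5, and the length of the link between C3 and C1: 97% into the stretch of the path in which the bonds change, the electronic energy at B3LYP-D3(BJ)/def2-SVP in the gas phase stands at 28.6 kcal/mol below the complex of the two partners; C5-H9 is 1.09 Å long (bond order 0.92), C3-C1 is 1.70 Å long (0.92), C9-H9 is 1.99 Å long (0.03).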